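Notes to self on this step: `C[CH:5]([N:2]=[O:1])[CH2:6]O>>C/[CH:5]=[N+:2](\[O-:1])[CH2:6]O`.

On seeing the two structures, the forecaster thought of an alkyl shift: the hydroxymethyl carbon C6 would leave C5 and attach to the nitroso nitrogen N2.

Reading the drawing itself: in the reactant, C5 carries a methyl group, the nitroso nitrogen N2 and the hydroxymethyl carbon C6, and N2 is doubly bonded to O1. In the product, C5 keeps its methyl group and is doubly bonded to N2, C6 is bonded to N2 and keeps its hydroxyl group, and O1 has the formal negative charge opposite the formal positive charge on N2. So C5-C6 breaks, C6-N2 forms, N2-O1 drops to a single bond and C5-N2 rises to a double bond. Four bonds to track, then.

The forecaster pictured a three-membered transition state with C6 bridging C5 and N2. It reasoned that alkyl groups should migrate poorly compared with hydrogen or aryl groups. The forecaster argued that a saturated carbon would have no lone pair or pi system to hold the bridging position, and that it would have to stay bonded to both ends through a single tetrahedral orbital. It thought the nitrogen lone pair and the hydroxyl on C6 might help somewhat. It expected the migrating carbon to carry positive character, while the nitrogen-oxygen unit would gather negative character. The forecaster judged that separation to be poorly stabilized, and it concluded that the barrier should rest on that cost. For the geometry, the forecaster expected both changing bonds to be long in the bridged arrangement, with the breaking C5-C6 bond slightly longer than the forming C6-N2 bond. It reasoned that the bonding should be roughly symmetric, so a central transition state should result.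

What to ask of the calculation: how long are the two main bonds at the saddle point, how far has each bond come there, and how high is the climb?

Now the path itself. The path runs in one stage, and the saddle point has a single imaginary frequency of 551i cm-1. Three of the four labelled atoms form a ring at the transition state, and a bond that changes lies outside that ring.

For the forming bond, the optimised structures have C6-N2 at 1.50 Å at the product end of the path and C6-N2 at 2.03 Å at the transition state. The forecast of 2.00 Å for C6-N2 was 0.03 Å too short, which counts as a hit.

Over on the breaking side, the structures carry C5-C6 at 1.54 Å at the reactant end of the path and C5-C6 at 2.25 Å at the transition state. The forecast of 2.05 Å for C5-C6 was 0.20 Å too short.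

In the motion across the saddle point, of the stretching of the two forming and breaking bonds in the imaginary mode, C6-N2 makes up 64%.

Now the bonding at that point; bond orders are Wiberg bond orders in the IAO basis and charges are IAO charges, at B3LYP-D3(BJ)/def2-SVP. The saddle point shows C6-N2 with a bond order of 0.32 at the transition state and C5-C6 with a bond order of 0.32. On the other two bonds of the nitrogen, the same structure has N2-O1 with a bond order of 1.47 and C5-N2 with a bond order of 1.36. C6-N2 has made 36% of its change in bond order, and C5-C6 has made 67% of its change in bond order. At the transition state, C6-N2 is less advanced than C5-C6. On average the two forming and breaking bonds stand at 52% of their change in bond order at the transition state, with a synchronicity of 0.70 at the transition state. The blind forecast that the transition state would be central holds: the saddle point is central.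

That leaves the energies, and here the level is ωB97M-V/def2-TZVP//B3LYP-D3(BJ)/def2-SVP in the gas phase and the energies are given in electronic energy, unless something else is named; a barrier is counted from the minimum at the reactant end of the path. For the overall step there is a reaction energy in electronic energy between the minima at the two ends of the path at ωB97M-V/def2-TZVP//B3LYP-D3(BJ)/def2-SVP in the gas phase that comes to -4.9 kcal/mol.

Now the height of the saddle point. Keeping the structures of the saddle point and of the minima on both sides as B3LYP-D3(BJ)/def2-SVP gave them, the barrier in electronic energy above the minimum at the reactant end of the path in the gas phase is 44.7 kcal/mol at B3LYP-D3(BJ)/def2-SVP, 49.1 kcal/mol at M06-2X/def2-TZVP and 50.1 kcal/mol at ωB97M-V/def2-TZVP. The blind forecast of 55.0 kcal/mol for the barrier in electronic energy above the minimum at the reactant end of the path at ωB97M-V/def2-TZVP//B3LYP-D3(BJ)/def2-SVP in the gas phase was 4.9 kcal/mol too high.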